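`CC(=O)c1ccc([SiH2:4][CH2:5]/[CH:3]=[CH:1]/C)cc1`

The bonds to be made and broken lie among Si4, C5, C3 and C1 in `CC(=O)c1ccc([SiH2:4][CH2:5]/[CH:3]=[CH:1]/C)cc1>>CC(=O)c1ccc([SiH2:4][C@@H:1](C)[CH:3]=[CH2:5])cc1`. The step drawn here, read from left to right, is a 1,3-silyl shift of an allylsilane.

What is the reactant? It is a silane. Its silicon, Si4, carries two hydrogens, a benzene ring and the methylene carbon C5. The benzene ring bears an acetyl group para to silicon. C5 is joined to C3, and C3 is joined by a double bond to C1. C3 and C1 each carry one hydrogen, and C1 also carries a methyl group. The double bond is drawn trans, with C5 and that methyl group on opposite sides of it.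

What changes at silicon? Si4-C5 breaks and Si4-C1 forms. Si4 keeps its two hydrogens and its benzene ring, so the silyl group as a whole passes from one end of the three-carbon chain to the other.

What changes inside that chain? C5-C3 rises to a double bond, and C3-C1 drops to a single bond. C3 stays in the middle of the chain and keeps its hydrogen.

Does any hydrogen change its atom? Every hydrogen stays where it is drawn, and the acetyl group and the benzene ring stand unchanged on both sides.

What is new in the product? C5 is now a terminal methylene carbon, double-bonded to C3. C1 is now a stereocentre, drawn in one configuration, and it bears Si4, C3, its methyl group and its hydrogen.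

Geometries from B3LYP-D3(BJ)/def2-SVP; on them electronic energies in the gas phase, barriers from the reactant at its lowest located minimum. The barrier of this step: 44.8 kcal/mol at M06-2X/def2-TZVP; 46.2 kcal/mol at ωB97M-V/def2-TZVP; the move, +1.4 kcal/mol. Eight of ten of the 34 steps of its class computed alike show a move between +1.1 kcal/mol and +1.9 kcal/mol, with a median of +1.5 kcal/mol: this step lies inside that span. The barrier at M06-2X/def2-TZVP with the class's median added came within 0.4 kcal/mol of the barrier at ωB97M-V/def2-TZVP in eight of ten or more of these steps: allow for as much on a next step of the class. For this step too the sum came within the allowance: 46.3 kcal/mol, 0.1 kcal/mol from its barrier at ωB97M-V/def2-TZVP.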